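`C[Si](C)(C)C[C:8]1=[CH:3][C@H:1]2O[C@@H:4]1[CH:6]=[CH:2]2`

Let us stand at the board and read the skeleton. C8 carries a trimethylsilylmethyl group and is doubly bonded to C3, which carries one hydrogen. Next to these two stand the bridgehead carbons: C4 is bonded to C8, C1 is bonded to C3, and a single oxygen bridges C1 and C4. The remaining link between the bridgeheads runs through C2 and C6, which share the second double bond of the bicycle. Written out, the reaction is `C[Si](C)(C)C[C:8]1=[CH:3][C@H:1]2O[C@@H:4]1[CH:6]=[CH:2]2>>C[Si](C)(C)C[C:8]#[CH:3].o1[cH:1][cH:2][cH:6][cH:4]1`.

The step drawn here, read from left to right, is a retro-Diels-Alder loss of an alkyne from a 7-oxanorbornadiene to a furan.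

Reading the two sides against each other, we see that two bonds break, C1-C3 and C4-C8, and that no new bond is drawn between separate atoms. C8-C3 rises to a triple bond, and that pair leaves in the alkyne `C#CC[Si](C)(C)C`, which keeps the trimethylsilylmethyl group. The furan `[cH:6]1[cH:2][cH:1]o[cH:4]1` is a five-membered ring that holds the oxygen. C1-C2 and C6-C4 gain double-bond character, and C2-C6 drops to a single bond.

All of these changes are drawn in one arrow, and the drawing leaves the path open. How many stages does it have?

The path has a single stage.

A word on the numbers that we are about to use. What follows is electronic energy at B3LYP-D3(BJ)/def2-SVP in the gas phase wherever nothing else is named, with each barrier counted from the minimum at the reactant end of the path. The bond orders are of Wiberg's kind, in the IAO basis.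

Now we walk the path from the reactant end, keeping our eyes on C1-C3 and C4-C8. 5% into the stretch of the path in which the bonds change, the electronic energy at B3LYP-D3(BJ)/def2-SVP in the gas phase stands at 7.2 kcal/mol above the minimum at the reactant end of the path; C1-C3 is 1.65 Å long (bond order 0.91), C4-C8 is 1.72 Å long (0.86).

These are the two bonds that break, and the arrow alone leaves their timing open. Do C1-C3 and C4-C8 change together or one after the other? C1-C3 reaches half of its change at 48% of the stretch of the path in which the bonds change, and C4-C8 reaches half of its change at 44% of that stretch.

Where does the transition state lie? The transition state lies at 52% of that stretch. Judged by how far the bond changes have come, the transition state is central.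

How high is the barrier? The calculation gives a 35.4 kcal/mol barrier in electronic energy above the minimum at the reactant end of the path at B3LYP-D3(BJ)/def2-SVP in the gas phase. Beside it stands a 40.8 kcal/mol barrier in electronic energy above the minimum at the reactant end of the path at ωB97M-V/def2-TZVP//B3LYP-D3(BJ)/def2-SVP in the gas phase.

We go back to the same two bonds, C1-C3 and C4-C8, and read them once more. 52% into the stretch of the path in which the bonds change, the electronic energy at B3LYP-D3(BJ)/def2-SVP in the gas phase stands at 35.4 kcal/mol above the minimum at the reactant end of the path; C1-C3 is 2.09 Å long (bond order 0.43), C4-C8 is 2.21 Å long (0.37).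

At 52% of that stretch the path is not yet at its end: the energy there lies 28.0 kcal/mol above the minimum at the product end of the path. The step as a whole has a reaction energy of 7.4 kcal/mol in electronic energy between the minima at the two ends of the path at B3LYP-D3(BJ)/def2-SVP in the gas phase.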